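What is the barrier of the reaction below, and how does its value depend on the kind of energy and on the starting point of the count?

In `C[C@@H:8]1[CH:5]=[C:9](C(F)(F)F)[CH2:3][S:2]1(=O)=O`, a methyl group sits on C8, which is bonded to S2, and a trifluoromethyl group sits on C9. C3 is a methylene bonded to S2, S2 carries two oxygens, and C5 and C9 share the double bond. The ring of this sulfone has five members. The reaction as drawn is `C[C@@H:8]1[CH:5]=[C:9](C(F)(F)F)[CH2:3][S:2]1(=O)=O>>C/[CH:8]=[CH:5]/[C:9](C(F)(F)F)=[CH2:3].O=[S:2]=O`. The step drawn here, read from left to right, is a cheletropic loss of sulfur dioxide from a 3-sulfolene to a diene. Reading the two sides, C8-S2 and C3-S2 break, C8-C5 and C9-C3 rise to double bonds, and C5-C9 drops to a single bond.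

From the structures, the methyl group on C8 should weaken C8-S2 and should lower the barrier by stabilising the developing allylic character. The trifluoromethyl group on C9 should partly offset that effect through its inductive pull. The forecaster assumed a range for the unsubstituted ring and adjusted it by these two effects. For the reaction energy, the forecaster reasoned that two carbon-sulfur bonds were traded for one extra carbon-carbon pi bond and the conjugation of the diene. It expected the diene with its trifluoromethyl group to be slightly less stabilised and the electronic reaction energy to be uphill.

Barriers are counted from the reactant at its lowest located minimum; unless something else is named they are given in electronic energy, in the gas phase, at ωB97M-V/def2-TZVP//B3LYP-D3(BJ)/def2-SVP. The calculation gives a barrier of 33.3 kcal/mol in electronic energy above the reactant at its lowest located minimum at ωB97M-V/def2-TZVP//B3LYP-D3(BJ)/def2-SVP in the gas phase. The blind forecast of 33.0 kcal/mol for the barrier in electronic energy above the reactant at its lowest located minimum at ωB97M-V/def2-TZVP//B3LYP-D3(BJ)/def2-SVP in the gas phase was 0.3 kcal/mol too low, which counts as a hit.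

The same saddle point can now be taken through the kinds of energy, one at a time. First comes a barrier of 31.1 kcal/mol in electronic energy with zero-point energy above the reactant at its lowest located minimum at ωB97M-V/def2-TZVP//B3LYP-D3(BJ)/def2-SVP in the gas phase. Next comes a barrier of 31.6 kcal/mol in enthalpy above the reactant at its lowest located minimum at ωB97M-V/def2-TZVP//B3LYP-D3(BJ)/def2-SVP in the gas phase. The following rung of the ladder is a barrier of 29.8 kcal/mol in free energy (harmonic, 1 atm) above the reactant at its lowest located minimum at ωB97M-V/def2-TZVP//B3LYP-D3(BJ)/def2-SVP in the gas phase.

The treatment of low modes after Grimme gives each vibration an entropy between that of a harmonic oscillator and that of a free rotor, closer to the rotor the softer the vibration, while zero-point energy and enthalpy stay harmonic. With that treatment the calculation has a barrier of 30.2 kcal/mol in free energy (low modes after Grimme, 1 atm) above the reactant at its lowest located minimum at ωB97M-V/def2-TZVP//B3LYP-D3(BJ)/def2-SVP in the gas phase. At the other standard state stand a barrier of 29.8 kcal/mol in free energy (harmonic, 1 M) above the reactant at its lowest located minimum at ωB97M-V/def2-TZVP//B3LYP-D3(BJ)/def2-SVP in the gas phase and a barrier of 30.2 kcal/mol in free energy (low modes after Grimme, 1 M) above the reactant at its lowest located minimum at ωB97M-V/def2-TZVP//B3LYP-D3(BJ)/def2-SVP in the gas phase.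

The starting point of the count is the remaining question. That question brings in a barrier of 33.3 kcal/mol in electronic energy above the minimum at the reactant end of the path at ωB97M-V/def2-TZVP//B3LYP-D3(BJ)/def2-SVP in the gas phase.

Where does the step lead? On the path itself the calculation finds a 12.2 kcal/mol reaction energy in electronic energy between the minima at the two ends of the path at ωB97M-V/def2-TZVP//B3LYP-D3(BJ)/def2-SVP in the gas phase. Alongside that figure stands a 0.4 kcal/mol reaction energy in electronic energy between the minima at the two ends of the path at B3LYP-D3(BJ)/def2-SVP in the gas phase. The last figure is a 16.4 kcal/mol reaction energy in electronic energy between the separate, relaxed molecules of the two sides at ωB97M-V/def2-TZVP//B3LYP-D3(BJ)/def2-SVP in the gas phase. The blind forecast of 8.0 kcal/mol for the reaction energy in electronic energy between the separate, relaxed molecules of the two sides at ωB97M-V/def2-TZVP//B3LYP-D3(BJ)/def2-SVP in the gas phase was 8.4 kcal/mol too low.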